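To make and to break in `COC(=O)c1ccc([C:1](=[O:8])/[CH:7]=[C:6](/C)[O:9][CH:5]=O)cc1>>COC(=O)c1ccc(/[C:1]([O:8][CH:5]=O)=[CH:7]/[C:6](C)=[O:9])cc1`: O8-C5 forms and O9-C5 breaks. The step drawn here, read from left to right, is a 1,5-shift of an acyl group between the two oxygens of an enol ester of a 1,3-dicarbonyl compound.

Start with the reactant and read along the chain. A benzene ring carries two groups para to each other: a methyl ester, whose bonds stay as they are in this step, and C1. C1 is a ketone carbon: it bears the aryl ring, a double bond to O8 and a single bond to C7. C7 bears one hydrogen and a double bond to C6. C6 bears a methyl group and a single bond to O9. O9 links C6 to C5. C5 is the carbon of a formyl group: besides O9 it bears one hydrogen and a doubly bonded oxygen with no label, and none of those bonds changes. The acyl group of this step is therefore formyl. The chain O8, C1, C7, C6, O9 joins the two oxygens, and C5 moves from one end of that chain to the other.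

Four bonds of the chain change their order. O8-C1 drops to a single bond. C1-C7 rises to a double bond. C7-C6 drops to a single bond. C6-O9 rises to a double bond. Both sides are neutral as drawn, and both are enol formates on one carbon skeleton, with an aryl ketone end and a methyl ketone end.

What is new in the product: the formyl group stands on O8, C1 is now the enol carbon, bearing the aryl ring, and C6 is the carbon of a methyl ketone.

Barriers from the reactant at its lowest located minimum, in electronic energy, in the gas phase, on geometries optimised at B3LYP-D3(BJ)/def2-SVP. -1.6 kcal/mol: by so much this step's barrier moves from M06-2X/def2-TZVP, 13.3 kcal/mol, to ωB97M-V/def2-TZVP, 11.7 kcal/mol. Over 208 steps of the class, computed alike, that change has a median of -2.2 kcal/mol; its middle eight tenths run from -2.6 kcal/mol to -1.7 kcal/mol: this step lies over the upper end of that span. Add the class's median to a barrier at M06-2X/def2-TZVP: in eight of ten or more of these steps the sum lay within 0.5 kcal/mol of the barrier at ωB97M-V/def2-TZVP; on a next step of the class allow for as much. On this step itself 13.3 kcal/mol with the median added gives 11.1 kcal/mol, 0.6 kcal/mol from the 11.7 kcal/mol at ωB97M-V/def2-TZVP: outside that allowance; taken as it is, the barrier at M06-2X/def2-TZVP misses that at ωB97M-V/def2-TZVP by 1.6 kcal/mol; this step is itself among the 208 steps counted.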